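As drawn, `[CH:8]#[N+:2][CH2-:7].C=CC(=O)[CH:9]=[CH2:3]>>C=CC(=O)[C@@H:9]1[CH2:7][N:2]=[CH:8][CH2:3]1` places a ketone carbonyl group on C9, beside the terminal methylene carbon C3 of the same double bond, and puts the reacting ends C7 and C8 on either side of N2. As drawn, from left to right, this step is a 1,3-dipolar cycloaddition of a nitrile ylide to an alkene. In the ylide, C8 carries one hydrogen, C7 carries two hydrogens and the formal negative charge, and N2 carries the formal positive charge. The partner is a ketone with two vinyl groups, and C9 and C3 belong to one of them. On the product side stands one molecule, a cyclic imine whose ring has five atoms: C9, C7, N2, C8 and C3. C8-C3 and C7-C9 are the new bonds. C3-C9 drops to a single bond, and the carbon-nitrogen triple bond of the ylide appears as a double bond in the imine. Both formal charges are gone. In the product, C9 is a stereocentre. The class is one in which two molecules become one; a reaction energy here is the product side's energy less the reactant side's, taken between the separate, relaxed molecules of the two sides; energies, geometries and harmonic frequencies alike come from B3LYP-D3(BJ)/def2-SVP, gas phase. This step's reaction energy is -70.1 kcal/mol in electronic energy and -63.9 kcal/mol with zero-point energy: a correction of +6.2 kcal/mol. Zero-point energy is what vibrations hold even at absolute zero; where two molecules join, part of their translation and rotation turns into new vibrations, which add to the product side's zero-point energy. Across all classes, over 22,029 computed steps in which two molecules become one (none larger than 28 non-hydrogen atoms), the correction has a median of +4.5 kcal/mol, and four in five lie between +3.4 kcal/mol and +5.6 kcal/mol; a step of an unknown class can go by this: add 4.5 kcal/mol to its electronic reaction energy, give or take 1.1 kcal/mol. That margin comes from the classes counted, most of them cycloadditions, and holds less often outside them. In this class by itself 262 steps are counted: a median correction of +6.1 kcal/mol, with four in five from +5.6 kcal/mol to +6.6 kcal/mol; this step's own correction lies inside that range. The finer rule puts the reaction energy with zero-point energy of a further step of the class at its electronic reaction energy plus 6.1 kcal/mol, margin 0.5 kcal/mol, as far as that range reaches from the median; the margins told here describe the correction's spread, not the reaction energy's accuracy. Worked on this step, the rule by the count of molecules gives -65.6 kcal/mol; computed: -63.9 kcal/mol; 1.7 kcal/mol apart, outside the count's margin of 1.1 kcal/mol. The class's rule, worked likewise: -70.1 kcal/mol plus 6.1 kcal/mol gives -64.0 kcal/mol, 0.1 kcal/mol from the computed -63.9 kcal/mol, inside the class's margin of 0.5 kcal/mol; on this step the class's rule is the closer of the two.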